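`CS[C@@H]1[C@@H](C)[C@@H:7]2[CH:3]=[N:9][C@H:1]1[N:6]=[N:8]2`

On the drawing I start with what surrounds the two carbons that carry the nitrogen bridge. C1 carries the bridge nitrogen N6 and the ring nitrogen N9, and its other ring neighbour is the carbon with the methylthio group. C7 carries the bridge nitrogen N8 and the imine carbon C3, and its other ring neighbour is the carbon with the methyl group. The step as drawn is `CS[C@@H]1[C@@H](C)[C@@H:7]2[CH:3]=[N:9][C@H:1]1[N:6]=[N:8]2>>CS[C@@H]1[C@@H](C)[CH:7]=[CH:3][N:9]=[CH:1]1.[N:8]#[N:6]`.

The step drawn here, read from left to right, is a retro-Diels-Alder loss of dinitrogen from the bridged adduct of an azine and an alkene or allene.

C7-N8 and N6-C1 are the two bonds that break, and N6 and N8 leave as dinitrogen. C7-C3 rises to a double bond, C1-N9 rises to a double bond, and N9-C3 drops to a single bond. The ring left behind has six members.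

The forecaster reasoned that the lone pair on N9 could feed C1 as N6-C1 stretched, and that the sulfur-bearing neighbour would add further help. It expected less help of this kind for C7-N8. The forecaster concluded that N6-C1 should stretch first and that C7-N8 should trail it, with the two bonds breaking unevenly in one smooth stage and no intermediate. The forecaster argued that the strong pull toward the triple bond of dinitrogen would shift the transition state toward the reactant side, so that it should be early. For the barrier one would expect the ordinary size of nitrogen loss from bicyclic rings of this kind.

Two conventions apply from here on. Unless something else is named, barriers are counted from the minimum at the reactant end of the path and given in electronic energy, in the gas phase, at B3LYP-D3(BJ)/def2-SVP. The charges are IAO charges and the bond orders are of Wiberg's kind, in the IAO basis.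

The bonds to watch are C7-N8 and N6-C1. Once 1% of the stretch of the path in which the bonds change lies behind, the electronic energy at B3LYP-D3(BJ)/def2-SVP in the gas phase has come to 1.1 kcal/mol above the minimum at the reactant end of the path; C7-N8 measures 1.57 Å (bond order 0.88), N6-C1 measures 1.57 Å (0.87).

Where along the stretch does the top of the climb lie? The transition state is reached at 26% of the stretch of the path in which the bonds change. For the height of that climb, the calculation offers a 10.2 kcal/mol barrier in electronic energy above the minimum at the reactant end of the path at ωB97M-V/def2-TZVP//B3LYP-D3(BJ)/def2-SVP in the gas phase alongside a 6.9 kcal/mol barrier in electronic energy above the minimum at the reactant end of the path at B3LYP-D3(BJ)/def2-SVP in the gas phase. The blind forecast of 27.0 kcal/mol for the barrier in electronic energy above the minimum at the reactant end of the path at B3LYP-D3(BJ)/def2-SVP in the gas phase proved 20.1 kcal/mol too high.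

How far have C7-N8 and N6-C1 moved at that point? The blind forecast that the transition state would be early holds: the two breaking bonds have made 38% of their change in bond order at the transition state, on average: by that measure (under 40% early, over 60% late) it is early; where it lies on the way, in per cent of the stretch, is another measure.

Do these two bonds change one after the other, or side by side? The blind forecast that N6-C1 would change before C7-N8 along the path does not hold: along the path C7-N8 and N6-C1 change together. C7-N8 reaches half of its change at 33% of the stretch of the path in which the bonds change, and N6-C1 reaches half of its change at 34% of that stretch. C7-N8 and N6-C1 are about equally far along at the transition state.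

And the shape of the whole path? The blind forecast that the path would run in one stage holds: the path runs in one stage.

Now the same two bonds, C7-N8 and N6-C1, once more. Once 77% of the stretch of the path in which the bonds change lies behind, the electronic energy at B3LYP-D3(BJ)/def2-SVP in the gas phase has come to 15.1 kcal/mol below the minimum at the reactant end of the path; C7-N8 measures 2.36 Å (bond order 0.09), N6-C1 measures 2.30 Å (0.10). At 77% of that stretch the path is not yet at its end: the energy there lies 19.5 kcal/mol above the minimum at the product end of the path. Overall the step has a reaction energy that comes to -34.6 kcal/mol in electronic energy between the minima at the two ends of the path at B3LYP-D3(BJ)/def2-SVP in the gas phase.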